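The forecaster had only the drawn structures, the list of bonds that change, the method and the medium in front of it. It had no geometry, no energy and no frequency. The starting material is `C[N+:7]([CH3:3])=N[CH2:5][O-:9]`, drawn with a positive nitrogen N7 that carries two methyl groups and a negative oxygen O9 at the other end of the chain. The product is `C/[N:7]=N/[CH2:5][O:9][CH3:3]`, a neutral azo ether. Between the two drawings one methyl carbon, C3, changes its partner: C3-N7 breaks and C3-O9 forms. The atoms C3, N7, the second nitrogen, C5 and O9 make up a ring of five atoms as the methyl group passes across.

The forecaster reasoned that this is a substitution at a methyl carbon within one molecule, with O9 attacking and the azo nitrogen leaving. It expected O9, C3 and N7 to want a straight line. The forecaster thought the small ring would forbid that line, and that the bending should add to the barrier. Against this, the forecaster argued that a starting material with separated charges and no solvent around it should give up much energy on going to a neutral product. From that driving force it expected a transition state on the reactant side, with the breaking bond stretched only somewhat and the forming bond expected to be still the longer of the two. The forecaster held that a methyl group should be the easiest alkyl group to hand over in this way. Weighing the bent geometry against the driving force, it guessed a barrier of middling height.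

Now to the calculation, geometry first. It gives C3-N7 measuring 1.48 Å at the reactant end of the path and C3-O9 measuring 1.41 Å at the product end of the path, the normal lengths at either end. At the saddle point it finds C3-O9 at 2.04 Å and C3-N7 at 2.09 Å at the transition state, with a single imaginary frequency of 494i cm-1. As for the course of the transfer, the path runs in one stage.

How far has each bond gone at that point? A word on definitions: the bond orders are of Wiberg's kind, in the IAO basis and the charges are IAO charges, at B3LYP-D3(BJ)/def2-SVP. The calculation gives a C3-O9 bond order of 0.44 at the transition state and a C3-N7 bond order of 0.39. On the whole, the two forming and breaking bonds have made 51% of their change in bond order on average. The charges tell of the two poles fading: the calculation puts -0.64 e on O9 at the reactant end of the path and 0.11 e on N7, and then -0.54 e on O9 at the transition state and 0.00 e on N7.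

Then the energies, with the convention stated once: unless something else is named, an energy here is an electronic energy at ωB97M-V/def2-TZVP on geometries from B3LYP-D3(BJ)/def2-SVP in the gas phase, and a barrier is counted from the minimum at the reactant end of the path. The calculation gives a reaction energy of -33.9 kcal/mol in electronic energy between the minima at the two ends of the path at ωB97M-V/def2-TZVP//B3LYP-D3(BJ)/def2-SVP in the gas phase. For the climb it gives a barrier of 33.4 kcal/mol in electronic energy above the minimum at the reactant end of the path at ωB97M-V/def2-TZVP//B3LYP-D3(BJ)/def2-SVP in the gas phase.

That leaves the guesses, taken one at a time. On the height of the climb, the blind forecast of 21.0 kcal/mol for the barrier in electronic energy above the minimum at the reactant end of the path at ωB97M-V/def2-TZVP//B3LYP-D3(BJ)/def2-SVP in the gas phase came out 12.4 kcal/mol too low. On the forming bond, the blind forecast of 2.15 Å for C3-O9 at the transition state came out 0.11 Å too long, which counts as a hit. On the breaking bond, the forecast of 1.97 Å for C3-N7 came out 0.12 Å too short, which counts as a hit. On where the saddle point lies along the path, the blind forecast that the transition state would be early does not hold: the saddle point is central.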